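Before any energy, look at what is attached where: `C[C:8]1(C)[CH:9]=[C:3](c2ccc(F)cc2)[CH:2]=[CH:7][S:5]1>>C[C:8](C)=[CH:9]/[C:3](c1ccc(F)cc1)=[CH:2]\[CH:7]=[S:5]`. In the ring on the left, C8 is the saturated carbon, and it carries two methyl groups. It is bonded to S5 on one side and to C9 on the other. The fluorophenyl group stands on C3, the ring atom opposite S5. C9, C2 and C7 each carry one hydrogen. The ring has six atoms: S5, C8, C9, C3, C2 and C7.

As drawn, from left to right, this step is a six-electron ring opening of a 2H-thiopyran, in which the bond from sulfur to the saturated ring carbon breaks, to an open-chain thiocarbonyl compound with a cis middle double bond.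

Reading across the arrow, S5-C8 breaks. S5-C7, C8-C9 and C3-C2 each rise to a double bond, while C9-C3 and C2-C7 each drop to a single bond. Leaving the fluorophenyl ring aside, the reactant holds two carbon-carbon double bonds, and the product holds two as well, plus a carbon-sulfur double bond.

As someone who would have to make this ring and keep it, I want to know three things. How high is the barrier to opening it? What does the whole change from ring to chain come to? And how far do those numbers differ from level to level? The saddle point and the minima on both sides were optimised at B3LYP-D3(BJ)/def2-SVP, and every other level below is a single point on those structures.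

The setting, unless another is named: electronic energy, B3LYP-D3(BJ)/def2-SVP, the gas phase, with a barrier measured from the reactant at its lowest located minimum. The calculation gives a barrier of 21.0 kcal/mol at B3LYP-D3(BJ)/def2-SVP in the gas phase, in electronic energy, above the reactant at its lowest located minimum. For ring to chain, the same structures yield a reaction energy of 14.3 kcal/mol at B3LYP-D3(BJ)/def2-SVP in the gas phase, in electronic energy, between the reactant and the product, each at its lowest located minimum.

Now keep the basis set of the geometry and change the functional. This single point comes to a barrier of 25.1 kcal/mol at PBE0-D3(BJ)/def2-SVP//B3LYP-D3(BJ)/def2-SVP in the gas phase, in electronic energy, above the reactant at its lowest located minimum. Its figure for ring to chain is a reaction energy of 19.2 kcal/mol at PBE0-D3(BJ)/def2-SVP//B3LYP-D3(BJ)/def2-SVP in the gas phase, in electronic energy, between the reactant and the product, each at its lowest located minimum. With B3LYP-D3(BJ)/def2-SVP as the reference, PBE0-D3(BJ)/def2-SVP//B3LYP-D3(BJ)/def2-SVP gives a barrier, counted from the reactant at its lowest located minimum, that is 4.1 kcal/mol higher, in electronic energy in the gas phase.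

Next, go back to the functional of the geometry and change the basis set instead. Here the opening costs a barrier of 21.3 kcal/mol at B3LYP-D3(BJ)/def2-TZVP//B3LYP-D3(BJ)/def2-SVP in the gas phase, in electronic energy, above the reactant at its lowest located minimum. The whole change comes out as a reaction energy of 14.1 kcal/mol at B3LYP-D3(BJ)/def2-TZVP//B3LYP-D3(BJ)/def2-SVP in the gas phase, in electronic energy, between the reactant and the product, each at its lowest located minimum. With B3LYP-D3(BJ)/def2-SVP as the reference, B3LYP-D3(BJ)/def2-TZVP//B3LYP-D3(BJ)/def2-SVP moves the barrier, counted from the reactant at its lowest located minimum, by no more than 0.3 kcal/mol, in electronic energy in the gas phase: the two values count as about the same.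

Keep that basis set and try two further functionals, one after the other. The first single point has a barrier of 28.2 kcal/mol at M06-2X/def2-TZVP//B3LYP-D3(BJ)/def2-SVP in the gas phase, in electronic energy, above the reactant at its lowest located minimum. Ring to chain there is a reaction energy of 19.6 kcal/mol at M06-2X/def2-TZVP//B3LYP-D3(BJ)/def2-SVP in the gas phase, in electronic energy, between the reactant and the product, each at its lowest located minimum. With B3LYP-D3(BJ)/def2-SVP as the reference, M06-2X/def2-TZVP//B3LYP-D3(BJ)/def2-SVP gives a barrier, counted from the reactant at its lowest located minimum, that is 7.2 kcal/mol higher, in electronic energy in the gas phase.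

The last single point has a barrier of 29.6 kcal/mol at ωB97M-V/def2-TZVP//B3LYP-D3(BJ)/def2-SVP in the gas phase, in electronic energy, above the reactant at its lowest located minimum. Its ring-to-chain figure is a reaction energy of 21.0 kcal/mol at ωB97M-V/def2-TZVP//B3LYP-D3(BJ)/def2-SVP in the gas phase, in electronic energy, between the reactant and the product, each at its lowest located minimum. With B3LYP-D3(BJ)/def2-SVP as the reference, ωB97M-V/def2-TZVP//B3LYP-D3(BJ)/def2-SVP gives a barrier, counted from the reactant at its lowest located minimum, that is 8.6 kcal/mol higher, in electronic energy in the gas phase.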